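A: We begin at the reactant end of the path, with every bond as the left side draws it. As drawn, the step runs `CC(C)(C)c1cccc([S@H+:5][SiH2-:3])c1>>CC(C)(C)c1cccc([S:5][SiH3:3])c1`.

B: Read the left side for me, atom by atom.

A: The ring carries a tert-butyl group and, meta to it, S5. S5 is bonded to the ring, to Si3 and to H5, and it bears a formal plus charge. Si3 bears a formal minus charge and holds two hydrogens of its own.

B: Now the right side.

A: S5 is bonded to the ring and to Si3, and Si3 holds three hydrogens, one of them the former H5. The two formal charges are gone. The ring and the tert-butyl group are drawn alike on both sides, and Si3 and S5 are joined on both sides.

B: So the drawing names two bonds.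

A: Yes: Si3-H5 forms and S5-H5 breaks. H5 is the one atom that changes its partner.

A: As drawn, from left to right, this step is a shift of a hydrogen from sulfur to silicon in the Lewis adduct of a silylene with a single thiol molecule, the second half of the insertion into the S-H bond, computed in the gas phase.

B: Give me the terms for the numbers, then we walk the path.

A: The setting, unless another is named: electronic energy, B3LYP-D3(BJ)/def2-SVP, the gas phase, with a barrier measured from the minimum at the reactant end of the path. The bond orders are of Wiberg's kind, in the IAO basis and the charges are IAO charges.

B: Keep your eye on H5, between Si3 and S5. Where do Si3-H5 and S5-H5 stand on the way up?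

A: Along the stretch, the point at 25% of the stretch of the path in which the bonds change has an electronic energy at B3LYP-D3(BJ)/def2-SVP in the gas phase of 11.2 kcal/mol above the minimum at the reactant end of the path, with 2.01 Å for Si3-H5 (bond order 0.18), 1.40 Å for S5-H5 (0.79).

B: Where does the transition state lie?

A: 60% of the stretch of the path in which the bonds change lies before the transition state.

B: And how does it look when we go by the bond orders instead?

A: The two forming and breaking bonds have made 57% of their change in bond order at the transition state, on average: by that measure (under 40% early, over 60% late) it is central; where it lies on the way, in per cent of the stretch, is another measure.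

B: How high is the saddle point?

A: The calculation gives a barrier of 12.9 kcal/mol at B3LYP-D3(BJ)/def2-SVP in the gas phase, in electronic energy, above the minimum at the reactant end of the path, beside a barrier of 17.7 kcal/mol at ωB97M-V/def2-TZVP//B3LYP-D3(BJ)/def2-SVP in the gas phase, in electronic energy, above the minimum at the reactant end of the path. The path has a single stage.

B: Back to H5, then, on the far side of the saddle point. Where do Si3-H5 and S5-H5 stand at the close of the stretch?

A: There, the point at 99% of the stretch of the path in which the bonds change has an electronic energy at B3LYP-D3(BJ)/def2-SVP in the gas phase of 5.5 kcal/mol above the minimum at the reactant end of the path, with 1.50 Å for Si3-H5 (bond order 0.88), 2.06 Å for S5-H5 (0.09). The point at 99% of that stretch is not the path's end: its energy stands 51.4 kcal/mol above the minimum at the product end of the path. The calculation puts the whole step at a reaction energy of -45.9 kcal/mol at B3LYP-D3(BJ)/def2-SVP in the gas phase, in electronic energy, between the minima at the two ends of the path.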